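`C[C:2]#[N+:3][S-:8].C[C:5](C)=[CH:4]C=O`

I begin with the drawings. Both reactions start from `C[C:2]#[N+:3][S-:8]`. Its two ends are C2, which carries a methyl group, and S8, with N3 between them. The alkene partner has two carbons that react. C5 carries two methyl groups in both reactions. C4 carries one hydrogen and the group I vary: formyl in `C[C:5](C)=[CH:4]C=O`, oxazol-2-yl in `C[C:5](C)=[CH:4]c1ncco1`. The change sits directly on a reacting atom. C2-C4 forms at that atom. S8-C5 forms at the other alkene carbon. The drawn products, `CC1=NSC(C)(C)[C@H]1C=O` and `CC1=NSC(C)(C)[C@@H]1c1ncco1`, each hold a new five-membered ring.

Now I ask what the change should do. The forecaster reasoned that the formyl group would pull electron density from C5. It expected this pull to lower the empty orbital of the alkene and match it to the filled orbital of the electron-rich partner. The forecaster thought the oxazol-2-yl ring would be a mild acceptor with a much weaker pull on C5. It also expected the ring to add twisting as C2 approached. The forecaster concluded that the formyl member would have the lower barrier, and it guessed a figure for the gap.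

What follows is electronic energy at ωB97M-V/def2-TZVP on geometries from B3LYP-D3(BJ)/def2-SVP in the gas phase wherever nothing else is named, with each barrier counted from the separated molecules. On the order of the two barriers, the blind forecast that the formyl member would have the lower barrier holds: the barrier in electronic energy above the separated molecules at ωB97M-V/def2-TZVP//B3LYP-D3(BJ)/def2-SVP in the gas phase for the oxazol-2-yl member, 10.3 kcal/mol, is higher than that for the formyl member, 6.1 kcal/mol. The blind forecast of 2.5 kcal/mol for the gap by which the formyl member would lie below the other, both barriers taken in electronic energy above the separated molecules at ωB97M-V/def2-TZVP//B3LYP-D3(BJ)/def2-SVP in the gas phase, came out 1.7 kcal/mol too small, which counts as a hit. Going from one member to the other, the barrier in electronic energy above the separated molecules at ωB97M-V/def2-TZVP//B3LYP-D3(BJ)/def2-SVP in the gas phase of the oxazol-2-yl member lies 4.2 kcal/mol above that of the formyl member.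

Next I look at each transition state. By bond order is meant the Wiberg bond order in the IAO basis, at B3LYP-D3(BJ)/def2-SVP. The transition state is early in both members. I take the two forming bonds, C2-C4 on the changed carbon and S8-C5 at the other end. The two members are about the same in the mean share of their change in bond order that the two forming bonds have made, the share of its change in bond order that C2-C4 has made and the share of its change in bond order that S8-C5 has made, all at the transition state. Now I hold each bond up against the other inside one member. S8-C5 and C2-C4 are about equally far along at the transition state of the oxazol-2-yl member. How evenly do the two bonds change in each member? The synchronicity at the transition state of the formyl member, 0.85, is smaller than that at the transition state of the oxazol-2-yl member, 0.94.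

Where does the step end? The reaction energy in electronic energy between the separate, relaxed molecules of the two sides at ωB97M-V/def2-TZVP//B3LYP-D3(BJ)/def2-SVP in the gas phase for the formyl member, -45.4 kcal/mol, and that for the oxazol-2-yl member, -46.3 kcal/mol, are about the same. I take one more pair of barriers. The barrier in electronic energy above the separated molecules at B3LYP-D3(BJ)/def2-SVP in the gas phase for the formyl member, 2.8 kcal/mol, is lower than that for the oxazol-2-yl member, 6.2 kcal/mol.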